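Which groups sit on or next to the reacting atoms of `C[CH:8]([CH3:3])[CH3:7].CC(N)(O)[CH:6]=[O:1]>>C[CH:8]=[CH2:3].CC(N)(O)[CH:6]([OH:1])[CH3:7]`? C8 is the branching carbon of isobutane: it bears one hydrogen and three methyl groups, and the labels pick out two of these as C3 and C7. C6 is the aldehyde carbon of the second molecule, with one hydrogen, a double bond to O1, and a neighbouring carbon that carries a methyl group, an amino group and a hydroxyl group. A carbon-carbon bond forms, a hydrogen-oxygen bond forms, a carbon-carbon bond breaks, a carbon-hydrogen bond breaks, a carbon-carbon single bond becomes a double bond and a carbon-oxygen double bond becomes a single bond: this step and the other members of its class, steps that start from two molecules, taken from a public data set and computed anew, share this pattern of bonds. The class takes in which changing bonds share an atom and leaves out all else in a structure; in size the members go up to 10 non-hydrogen atoms.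

Which bonds change at the alkane? C8-C7 breaks and C3-H3 breaks, which takes one methyl group and one hydrogen away from isobutane, from two different carbons. C8-C3 rises to a double bond.

Where do the methyl group and the hydrogen go? C7 ends up on the aldehyde carbon, where C6-C7 forms, and H3 ends up on the aldehyde oxygen, where O1-H3 forms. C6-O1 drops to a single bond.

How are the reacting atoms linked at the saddle point? There they form a ring of six atoms: C6, C7, C8, C3, H3 and O1.

What is new in the products? The alkene is propene, `C=CC`; the other product, `[CH3:7][CH:6]([OH:1])C(C)(N)O`, is an alcohol whose carbon C6 now bears a hydroxyl group and a methyl group beside its hydrogen.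

On geometries from B3LYP-D3(BJ)/def2-SVP throughout: electronic energies in the gas phase, with barriers from the separated molecules.

This step's barrier is 97.3 kcal/mol at M06-2X/def2-TZVP and 98.6 kcal/mol at ωB97M-V/def2-TZVP: it moves by +1.3 kcal/mol. Over 48 steps of the class, computed alike, that change has a median of +1.4 kcal/mol; its middle eight tenths run from +0.3 kcal/mol to +2.6 kcal/mol: this step lies inside that span. Add the class's median to a barrier at M06-2X/def2-TZVP: in eight of ten or more of these steps the sum lay within 1.2 kcal/mol of the barrier at ωB97M-V/def2-TZVP; on a next step of the class allow for as much. This step's own barriers, 97.3 kcal/mol at M06-2X/def2-TZVP and 98.6 kcal/mol at ωB97M-V/def2-TZVP, differ by 1.3 kcal/mol; adding the median gives 98.7 kcal/mol and leaves 0.1 kcal/mol: within the allowance. This step is one of the 48 steps counted.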